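`CC[CH:2]=[C:5]=O.O=[C:4]=[CH:8]Cl`

An ethyl group sits on C2 of `CC[CH:2]=[C:5]=O`, and its neighbour C5 carries the oxygen. A chlorine sits on C8 of `O=[C:4]=[CH:8]Cl`, and its neighbour C4 carries the oxygen. What has to change? New bonds form at C2-C4 and C5-C8, and C2-C5 and C8-C4 each drop to a single bond. The product `CC[C@H]1C(=O)[C@H](Cl)C1=O` is a four-membered ring with carbonyl groups on opposite corners.

The step drawn here, read from left to right, is a [2+2] cycloaddition of two ketenes to a cyclobutane-1,3-dione.

What could be foreseen from the structures alone? The forecaster reasoned that the ethyl group should make C2 a better nucleophile. It reasoned that the chlorine should make C4 a better electrophile. This match should ease the climb, but turning two cumulated pi systems into sigma bonds should still cost energy. For the whole step, the forecaster reasoned that exchanging weak cumulene pi bonds for sigma bonds would release energy. It expected the ring and its substituents to take some of that gain back.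

Before any number can be judged, one must know what is being counted. Energies are given in electronic energy at ωB97M-V/def2-TZVP//B3LYP-D3(BJ)/def2-SVP in the gas phase, unless something else is named, and a barrier is counted from the separated molecules.

How high, then, is the saddle point above the two molecules? The calculation finds a 10.8 kcal/mol barrier in electronic energy above the separated molecules at ωB97M-V/def2-TZVP//B3LYP-D3(BJ)/def2-SVP in the gas phase. On the height of that saddle point, the blind forecast of 24.0 kcal/mol for the barrier in electronic energy above the separated molecules at ωB97M-V/def2-TZVP//B3LYP-D3(BJ)/def2-SVP in the gas phase came out 13.2 kcal/mol too high.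

And how much energy separates the two sides of the step? The computed answer is a reaction energy of -32.0 kcal/mol in electronic energy between the separate, relaxed molecules of the two sides at ωB97M-V/def2-TZVP//B3LYP-D3(BJ)/def2-SVP in the gas phase. The blind forecast of -28.0 kcal/mol for the reaction energy in electronic energy between the separate, relaxed molecules of the two sides at ωB97M-V/def2-TZVP//B3LYP-D3(BJ)/def2-SVP in the gas phase came out 4.0 kcal/mol too high.

A sceptic next asks how much of the barrier depends on the method. What does the same saddle point give when the energy alone is recomputed by other methods? The barrier in electronic energy above the separated molecules in the gas phase, always with the saddle point and the minima on both sides as optimised at B3LYP-D3(BJ)/def2-SVP, comes to 7.1 kcal/mol at B3LYP-D3(BJ)/def2-SVP, 5.0 kcal/mol at B3LYP-D3(BJ)/6-31G(d), 8.8 kcal/mol at B3LYP-D3(BJ)/def2-TZVP and 10.8 kcal/mol at ωB97M-V/def2-TZVP.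

Which way does the number move when the basis set alone is changed? In electronic energy in the gas phase, the change from B3LYP-D3(BJ)/def2-SVP to B3LYP-D3(BJ)/6-31G(d)//B3LYP-D3(BJ)/def2-SVP lowers the barrier, counted from the separated molecules, by 2.1 kcal/mol. In the other direction, in electronic energy in the gas phase, the change from B3LYP-D3(BJ)/def2-SVP to B3LYP-D3(BJ)/def2-TZVP//B3LYP-D3(BJ)/def2-SVP raises the barrier, counted from the separated molecules, by 1.8 kcal/mol.

One question remains: does a surrounding continuum move the barrier? Going from the gas phase to a conductor-like polarizable continuum model of acetonitrile at B3LYP-D3(BJ)/def2-SVP, in electronic energy, lowers the barrier, counted from the separated molecules, by 8.5 kcal/mol. Alongside this, going from the gas phase to the SMD (solvation model based on density) continuum model of acetonitrile at B3LYP-D3(BJ)/def2-SVP, in electronic energy, lowers the barrier, counted from the separated molecules, by 9.2 kcal/mol. Next, going from the gas phase to a conductor-like polarizable continuum model of toluene at B3LYP-D3(BJ)/def2-SVP, in electronic energy, lowers the barrier, counted from the separated molecules, by 4.4 kcal/mol. Beside that stands a final figure: going from the gas phase to the SMD (solvation model based on density) continuum model of toluene at B3LYP-D3(BJ)/def2-SVP, in electronic energy, lowers the barrier, counted from the separated molecules, by 3.9 kcal/mol.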